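`C[Si:6](C)(C)[CH2:3][C:2](C1CC1)=[O:5]>>C[Si:6](C)(C)[O:5][C:2](C1CC1)=[CH2:3]`

`CCO[C:2](=[O:5])[CH2:3][Si:6](C)(C)C>>CCO[C:2]([O:5][Si:6](C)(C)C)=[CH2:3]`

As drawn, from left to right, either reaction is a 1,3-shift of a silyl group from carbon to oxygen.

Both reactions share one reacting core: a silicon atom, Si6, bearing three methyl groups and bound to the methylene carbon C3, which is bound in turn to the carbonyl carbon C2, with C2 double-bonded to the oxygen O5. In both, the new bond Si6-O5 forms and Si6-C3 breaks; C3-C2 rises to a double bond and C2-O5 drops to a single bond. The one group that is changed stands on C2, the atom between C3 and O5. As drawn, C2 belongs to neither the bond that forms nor the bond that breaks, and it is directly bonded to both C3 and O5. The reactant of the cyclopropyl member is a ketone, with a cyclopropyl ring bound to C2 through one ring carbon. The reactant of the ethoxy member is an ester, with an ethoxy group bound to C2 through its own oxygen. The product of the cyclopropyl member is a silyl enol ether, and that of the ethoxy member a silyl ketene acetal; in each, C3 is a terminal methylene carbon and the trimethylsilyl group stands on O5.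

Which barrier is the lower is said only for gaps over 1.0 kcal/mol; a barrier means, for both members, the height above the reactant at its lowest located minimum; the level and the medium stay the same throughout: B3LYP-D3(BJ)/def2-SVP, in the gas phase; one set of geometries, from B3LYP-D3(BJ)/def2-SVP, serves both kinds of energy, and the harmonic frequencies come from there too; to get the zero-point-corrected energy, the harmonic vibrations' zero-point energy is added to the electronic energy. The cyclopropyl member's barrier stands at 34.1 kcal/mol and the ethoxy member's at 40.0 kcal/mol in electronic energy; the cyclopropyl member's is the lower by 5.9 kcal/mol. In the zero-point-corrected energy, the cyclopropyl member has a barrier of 33.2 kcal/mol and the ethoxy member one of 38.9 kcal/mol: the cyclopropyl member has the lower barrier, by 5.7 kcal/mol. The change from electronic energy to the zero-point-corrected energy moves the cyclopropyl member's barrier by -0.9 kcal/mol and the ethoxy member's by -1.1 kcal/mol; with its sign, as the ethoxy member's barrier less the cyclopropyl member's, the gap reads +5.9 kcal/mol and then +5.7 kcal/mol: a move of 0.2 kcal/mol. For the 196 pairs counted in this class, which 185 reactions make up, 0.9 kcal/mol is the median size of a barrier's move and 0.2 kcal/mol that of a gap's; eight of ten gaps move by 0.3 kcal/mol or less; where the gap is called in electronic energy, in 127 pairs, the order holds in the zero-point-corrected energy in 122, turns in none and is too close to call in 5; this pair is among those counted. If a further pair of this class is in question, the gap in electronic energy carries over to the zero-point-corrected energy as it is, within 0.3 kcal/mol in eight cases of ten; the barriers themselves move at least twice as far: 0.9 kcal/mol in the median against 0.2 kcal/mol; none of these numbers says how accurate the harmonic treatment is. Worked on this pair: a move of 0.2 kcal/mol, within the allowance of 0.3 kcal/mol; the pair's order holds: the cyclopropyl member has the lower barrier in electronic energy and in the zero-point-corrected energy.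

How often such an estimate holds was counted on some computed cases of the class; for further cases it may hold less often.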